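`CO[c:9]1[cH:5][cH:1]oc(=O)[cH:2]1.C[C:6]#[CH:3]`

Making C2-C6 and C1-C3 is the task in `CO[c:9]1[cH:5][cH:1]oc(=O)[cH:2]1.C[C:6]#[CH:3]>>CO[C:9]1=[CH:5][C@H:1]2OC(=O)[C@@H:2]1[C:6](C)=[CH:3]2`: what has to be broken for it?

As drawn, from left to right, this step is a Diels-Alder reaction of a 2-pyrone with an alkyne.

Which atoms meet? The ring of `CO[c:9]1[cH:5][cH:1]oc(=O)[cH:2]1` offers C1 and C2, and the alkyne `[CH:3]#[C:6]C` offers C3 and C6. Two bonds form, C2-C6 and C1-C3, and no bond breaks as drawn.

What sits at the reacting atoms? C1 carries one hydrogen and the ring oxygen. C2 carries one hydrogen and the carbonyl carbon of the lactone. C6 carries the methyl group, and C3 carries the terminal hydrogen of the alkyne. The methoxy group stands on C9, the ring atom between C2 and C5.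

How do the neighbouring bonds change? C2-C9 drops to a single bond, and C5-C1 drops to a single bond. C9-C5 rises to a double bond. C6-C3 goes from a triple bond to a double bond.

What shape does the product have? In `CO[C:9]1=[CH:5][C@@H:1]2[CH:3]=[C:6](C)[C@H:2]1C(=O)O2`, C1 and C2 are bridgeheads joined by three bridges of two atoms each: C5 and C9, C3 and C6, and the ring oxygen with the carbonyl carbon.

No structure was relaxed in a solvent model: each such model acts on the gas-phase geometries as they are; all barriers rest on electronic energies from B3LYP-D3(BJ)/def2-SVP; as its zero a barrier has the separated molecules.

From the gas phase to a conductor-like polarizable continuum model of toluene this step's barrier goes from 23.5 kcal/mol to 24.1 kcal/mol: the change of medium shifts the barrier by +0.6 kcal/mol.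

Among the steps counted for the class, 389 in all, the same change of medium shifts the barrier by +0.7 kcal/mol in the median, and by +0.3 kcal/mol to +1.2 kcal/mol in eight of ten; this step is one of the counted; it lies within that span.

For a further step that belongs to this class, the barrier in the conductor-like model of toluene is estimated as the one in the gas phase plus 0.7 kcal/mol; the margin on that is 0.5 kcal/mol (so far does the span reach from its median); the margin takes up the spread of the shift: how near a continuum model comes to a real solvent is another matter; more than half of the median shift is margin here (0.5 kcal/mol of 0.7 kcal/mol): the direction carries to a further step, the size much less so.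

Worked through for this step, 23.5 kcal/mol plus 0.7 kcal/mol equals 24.2 kcal/mol; the barrier computed in the conductor-like model of toluene is 24.1 kcal/mol, so that 0.1 kcal/mol lies between the two, inside the margin; the barrier in the gas phase, left as it is, lies 0.6 kcal/mol from the value computed in the conductor-like model of toluene.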